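Which groups sit at the reacting atoms of `[CH:7]#[N+:6][NH-:2].CC(C)C[CH:1]=[CH2:3]>>CC(C)C[C@H:1]1[NH:2][N:6]=[CH:7][CH2:3]1`? In `[CH:7]#[N+:6][NH-:2]`, the carbon C7 carries one hydrogen and is triply bonded to N6, which bears the positive formal charge. N2, on the far side of N6, carries one hydrogen and the negative formal charge. In `[CH2:3]=[CH:1]CC(C)C`, C1 carries one hydrogen and an isobutyl group, and C3 is a terminal methylene end. As drawn, from left to right, this step is a 1,3-dipolar cycloaddition of a nitrile imine to an alkene.

What is new on the product side? The molecule `CC(C)C[C@@H:1]1[CH2:3][CH:7]=[N:6][NH:2]1` is a neutral five-membered ring, running through C1, N2, N6, C7 and C3. C7-C3 and N2-C1 are the two new bonds.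

What is gone? C3-C1 drops to a single bond. C7-N6, triple on the reactant side, is double in the product.

What has changed at the atoms themselves? C1 is now a stereocentre, drawn with one configuration. The formal charges on N6 and N2 are gone.

Each reaction energy is taken between the separate, relaxed molecules of the two sides; electronic energies in the gas phase are used throughout; both levels are run on one set of geometries, from B3LYP-D3(BJ)/def2-SVP. For this step the calculation gives a reaction energy of -63.5 kcal/mol at B3LYP-D3(BJ)/def2-SVP and of -57.5 kcal/mol at B3LYP-D3(BJ)/def2-TZVP, a shift of +6.0 kcal/mol. Over 323 counted steps of this class, the shift has a median of +6.8 kcal/mol, eight of ten from +5.8 kcal/mol to +9.1 kcal/mol; this step is among those counted and lies inside that span. For a further step of this class, add 6.8 kcal/mol to the value at B3LYP-D3(BJ)/def2-SVP, and the result estimates that step's reaction energy at B3LYP-D3(BJ)/def2-TZVP, usually to within 2.3 kcal/mol, that span's farthest reach from its median; it is the shift's spread that the margin measures: how near either level comes to the true value is another matter. This step by the rule: -63.5 kcal/mol plus 6.8 kcal/mol comes to -56.7 kcal/mol, against -57.5 kcal/mol at B3LYP-D3(BJ)/def2-TZVP; the difference, 0.8 kcal/mol, is inside the margin.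

How often such an estimate holds was counted on some computed cases of the class; for further cases it may hold less often.

B3LYP-D3(BJ)/def2-TZVP puts this step's reaction energy too high: on the same geometries ωB97M-V/def2-TZVP gives -68.5 kcal/mol.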